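`O=[C:8]=[CH:6]F.CCC[CH:7]=[O:2]`

Fluorine and one hydrogen sit on C6 of the ketene `O=[C:8]=[CH:6]F`, and C6 is doubly bonded to C8, the central carbon of the cumulated chain, whose other double bond runs to an oxygen atom that carries no label. The second molecule, `CCC[CH:7]=[O:2]`, is butanal: its carbonyl carbon C7 bears one hydrogen and a straight propyl chain, and it is doubly bonded to the carbonyl oxygen O2. No substituent sits on C8, and none sits on O2. The reaction as drawn is `O=[C:8]=[CH:6]F.CCC[CH:7]=[O:2]>>CCC[C@@H:7]1[C@H:6](F)[C:8](=O)[O:2]1`. As drawn, from left to right, this step is a [2+2] cycloaddition of a ketene with a carbonyl compound to a beta-lactone. Reading the labels across the arrow, C6 of the ketene meets C7 of the aldehyde, and C8 of the ketene meets O2 of the aldehyde. The new bond C6-C7 joins two carbon atoms, and the new bond C8-O2 joins carbon to oxygen; these are the two bonds that form. C6-C8 drops to a single bond, and C7-O2 drops to a single bond. The double bond from C8 to the unlabelled oxygen stands in both structures. No atom leaves, and the product holds every atom of both molecules. What is new in it is a four-membered ring running through C6, C7, O2 and C8, with the unlabelled oxygen as a carbonyl oxygen outside the ring. C6, with its fluorine and hydrogen, and C7, with its propyl chain and hydrogen, are now stereocentres, and the product is drawn as one stereoisomer with a defined configuration at each. Geometries from B3LYP-D3(BJ)/def2-SVP; on them electronic energies in the gas phase, barriers from the separated molecules. At B3LYP-D3(BJ)/def2-SVP this step's barrier is 8.8 kcal/mol, at B3LYP-D3(BJ)/def2-TZVP 10.9 kcal/mol: a move by +2.1 kcal/mol. Among the 357 steps of its class computed alike the median move is +3.0 kcal/mol; between +2.2 kcal/mol and +4.1 kcal/mol lie eight of ten: this step lies under the lower end of that span. Add the class's median to a barrier at B3LYP-D3(BJ)/def2-SVP: in eight of ten or more of these steps the sum lay within 1.1 kcal/mol of the barrier at B3LYP-D3(BJ)/def2-TZVP; on a next step of the class allow for as much. This step's own sum, 11.8 kcal/mol, misses its barrier at B3LYP-D3(BJ)/def2-TZVP by 0.9 kcal/mol: within the allowance.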